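As drawn, the reactant `C[C@H:2]([OH:6])[CH2:8][CH:1]=O` carries four reacting atoms in a row. C2 is a secondary carbon that bears a methyl group, a hydrogen and the hydroxyl oxygen O6. Its neighbour C8 is a methylene carbon, and C8 is joined to the aldehyde carbon C1. The products are `[CH2:8]=[CH:2]C` and `O=[CH:1][OH:6]`. To get from one side to the other, C1-O6 forms, C8-C1 breaks and C2-O6 breaks, while C2-C8 rises to a double bond. The hydrogen on O6 stays where it is. At the transition state the reacting atoms O6, C2, C8 and C1 form a ring of four atoms.

What would one anticipate from these structures alone? A forecaster who saw only the structures reasoned that a four-centre shift with no migrating hydrogen should be poorly stabilised at its saddle point. It reasoned that a carbon-carbon bond and a carbon-oxygen bond would be given up against one new carbon-oxygen bond and one pi bond, so the barrier should be very high. The forecaster thought that the aldehyde carbon could accept the lone pair of the oxygen, and that the methyl group on C2 might help the developing alkene somewhat. On the sequence, the forecaster expected C8-C1 to loosen as O6 begins to add to C1, and it expected C2-O6 to give way afterwards. The forecaster argued that the rupture of C2-O6 would be rewarded only once the new double bond is almost complete. From this the forecaster inferred a path in two stages, and it pictured a stretched region of separated charge between them. The saddle point should, in the forecaster's view, sit at a central position.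

Two conventions are needed for following the path. For the energies, barriers are counted from the minimum at the reactant end of the path; unless something else is named they are given in electronic energy, in the gas phase, at B3LYP-D3(BJ)/def2-SVP. For the electronic descriptors, the charges are IAO charges and the bond orders are of Wiberg's kind, in the IAO basis.

The place to begin is the reactant end, where the question is how O6 stands toward C1 and what the two bonds that must break look like. In the calculation, at 4% of the stretch of the path in which the bonds change the electronic energy at B3LYP-D3(BJ)/def2-SVP in the gas phase is 13.2 kcal/mol above the minimum at the reactant end of the path, with C1-O6 at 2.18 Å (bond order 0.09), C8-C1 at 1.53 Å (0.96), C2-O6 at 1.45 Å (0.93).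

The next thing to look at is the top of the profile, again with the same three bonds in view. There, at 59% of that stretch the energy is 59.4 kcal/mol, with C1-O6 at 1.59 Å (bond order 0.67), C8-C1 at 1.79 Å (0.60), C2-O6 at 2.00 Å (0.32). The computed profile has a barrier in electronic energy above the minimum at the reactant end of the path at B3LYP-D3(BJ)/def2-SVP in the gas phase that comes to 59.4 kcal/mol. A single-point evaluation on the same geometries yields a barrier in electronic energy above the minimum at the reactant end of the path at ωB97M-V/def2-TZVP//B3LYP-D3(BJ)/def2-SVP in the gas phase that comes to 61.3 kcal/mol. Regarding the height of the climb, the blind forecast of 58.0 kcal/mol for the barrier in electronic energy above the minimum at the reactant end of the path at B3LYP-D3(BJ)/def2-SVP in the gas phase lies 1.4 kcal/mol under the calculated value and counts as a hit.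

Where on the path does this saddle point fall? The blind forecast that the transition state would be central holds: judged by how far the bond changes have come, the transition state is central.

There remains the question of how the bond changes are distributed over the path. For the two bonds to oxygen, the calculation finds that along the path C1-O6 and C2-O6 change together. As to the carbon-carbon bond and C2-O6, the blind forecast that C8-C1 would change before C2-O6 along the path has the numbers leaning against it: at the saddle point they put C2-O6 ahead, though not by enough on every measure for a firm call. On the overall form of the path, the forecast that the path would run in two stages does not hold: the path runs in one stage.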